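Student: What does the transition state of `Fc1ccc([C:2]#[N+:1][O-:4])cc1.CCO[C:6]#[CH:7]>>CCO[c:6]1[o:4][n:1][c:2](-c2ccc(F)cc2)[cH:7]1` look like, and how high is the barrier?

Tutor: Seeing only these structures, one would first expect the oxygen of the ethoxy group on C6 to push electron density onto the terminal carbon C7. That push should raise the filled orbital of the alkyne and should make C7 its nucleophilic end. The forecaster reasoned that C2 would be the electrophilic end of the other molecule. The strongest orbital interaction should then run between C2 and C7. The forecaster expected the barrier to sit below that of an alkyne with no such group on it. It thought that the aryl group on C2 would give up some conjugation on the way, and that this would cost energy. The carbon C6 should carry positive character that its oxygen would stabilise. The forecaster expected C2-C7 to be the shorter of the two forming contacts at the transition state, and O4-C6 should be the longer one. The forecaster reasoned that closing the new ring would be strongly exothermic. That should put the transition state early on the path, with both forming bonds still far from their final lengths.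

Now to the drawing itself. N1 sits between C2 and O4, C2 carries the aryl ring with its para fluorine, C6 carries the ethoxy group, and C7 keeps its hydrogen. Two bonds form, C2-C7 and O4-C6. The product ring holds five atoms: O4, N1, C2, C7 and C6. As drawn, from left to right, this step is a 1,3-dipolar cycloaddition of a nitrile oxide to an alkyne. Partner A is `[O-:4][N+:1]#[C:2]c1ccc(F)cc1`, which bears N1, C2 and O4, and partner B is `[CH:7]#[C:6]OCC`, which bears C6 and C7.

Follow the atoms from the reactants onward: the path has a single stage. Look at the contacts at the saddle point. The optimised structure has C2-C7 measuring 2.16 Å at the transition state; the forecast of 2.20 Å for C2-C7 was 0.04 Å too long, which counts as a hit. Across the ring, the other contact shows O4-C6 measuring 2.72 Å; the forecast of 2.50 Å for O4-C6 was 0.22 Å too short. To give those a scale, the path closes with C2-C7 measuring 1.43 Å at the product end of the path and O4-C6 measuring 1.34 Å.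

The bond orders are of Wiberg's kind, in the IAO basis and the charges are IAO charges, at B3LYP-D3(BJ)/def2-SVP. How far have the forming bonds come? The calculation has a C2-C7 bond order of 0.28 at the transition state and an O4-C6 bond order of 0.12. C2-C7 stands at 23% of its change in bond order, and O4-C6 stands at 11% of its change in bond order. On average the two forming bonds stand at 17% of their change in bond order; the blind forecast that the transition state would be early holds: the saddle point is early. The bonds that the two molecules bring along carry an N1-O4 bond order of 1.39 at the transition state, a C2-N1 bond order of 2.08 and a C7-C6 bond order of 2.45.

Turning to the frontier orbitals of the separated partners, the gap from the HOMO of partner A to the LUMO of partner B at B3LYP-D3(BJ)/def2-SVP, 7.8 eV, is larger than the gap from the HOMO of partner B to the LUMO of partner A at B3LYP-D3(BJ)/def2-SVP, 5.0 eV. Charge crosses between them at the saddle point too: partner B has given up 0.09 e of charge at the transition state, and partner A has taken up 0.09 e of charge at the transition state.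

Now to the energies. Barriers are counted from the separated molecules; unless something else is named they are given in electronic energy, in the gas phase, at ωB97M-V/def2-TZVP//B3LYP-D3(BJ)/def2-SVP. The step as a whole comes with a reaction energy of -94.6 kcal/mol in electronic energy between the separate, relaxed molecules of the two sides at ωB97M-V/def2-TZVP//B3LYP-D3(BJ)/def2-SVP in the gas phase. Reaching the saddle point takes work on each molecule. The calculation assigns 15.6 kcal/mol of electronic energy to distort partner A into its transition-state shape at B3LYP-D3(BJ)/def2-SVP in the gas phase. Next comes 6.1 kcal/mol of electronic energy to distort partner B into its transition-state shape at B3LYP-D3(BJ)/def2-SVP in the gas phase. Against those two costs stands an electronic interaction energy of -14.2 kcal/mol between the two distorted partners at the transition state at B3LYP-D3(BJ)/def2-SVP in the gas phase. The 15.6 kcal/mol of electronic energy to distort partner A, the 6.1 kcal/mol of electronic energy to distort partner B and the electronic interaction energy of -14.2 kcal/mol between them add up to the barrier of 7.5 kcal/mol in electronic energy above the separated molecules at B3LYP-D3(BJ)/def2-SVP in the gas phase. For the height you asked about, the calculation arrives at a 13.1 kcal/mol barrier in electronic energy above the separated molecules at ωB97M-V/def2-TZVP//B3LYP-D3(BJ)/def2-SVP in the gas phase; the blind forecast of 13.0 kcal/mol for the barrier in electronic energy above the separated molecules at ωB97M-V/def2-TZVP//B3LYP-D3(BJ)/def2-SVP in the gas phase was 0.1 kcal/mol too low, which counts as a hit.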